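As drawn, a methyl group sits on one reacting ring carbon of the six-membered ring, a hydrogen sits on the other, and the alkene carries an ethyl group at one end and a methyl group at the other: `C[c:10]1[n:3][n:11][cH:9][n:5][n:8]1.CC/[CH:7]=[CH:2]/C>>CC[C@@H:7]1[C@@:10]2(C)[N:3]=[N:11][C@H:9]([N:5]=[N:8]2)[C@H:2]1C`. As drawn, from left to right, this step is a Diels-Alder reaction of an azine with an alkene.

The azine `C[c:10]1[n:3][n:11][cH:9][n:5][n:8]1` is a six-membered ring of four nitrogens and two carbons. Its atoms run C10, N3, N11, C9, N5, N8 and back to C10. C10 bears the methyl group and C9 bears a hydrogen. These two carbons stand opposite each other across the ring, and each has two nitrogen neighbours: N3 and N8 at C10, N11 and N5 at C9. The nitrogens are paired, with N3 bonded to N11 and N5 bonded to N8. The alkene `CC/[CH:7]=[CH:2]/C` is drawn as the trans isomer of a five-carbon chain. Its double bond joins C7, which bears the ethyl group and a hydrogen, to C2, which bears the methyl group and a hydrogen.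

Two bonds form: C10-C7 and C9-C2. The ethyl-bearing alkene carbon thus joins the methyl-bearing ring carbon, and the methyl-bearing alkene carbon joins the ring carbon that bears hydrogen. C7-C2 drops to a single bond. In the ring, C10-N3, C10-N8, N11-C9 and N5-C9 each drop to a single bond. N3-N11 rises to a double bond, and so does N8-N5. No bond breaks.

The product `CC[C@H:7]1[C@H:2](C)[C@H:9]2[N:5]=[N:8][C@:10]1(C)[N:3]=[N:11]2` keeps all four nitrogens. It is a bicycle with C10 and C9 as bridgeheads, joined by three two-atom bridges: N3-N11, N8-N5 and C7-C2.

B3LYP-D3(BJ)/def2-SVP, gas phase, for energies, geometries and harmonic frequencies alike; in this class two molecules meet at the saddle point, and both barriers count from the separated molecules. Zero-point energy is what a molecule's vibrations keep at absolute zero; a barrier takes in its change from starting point to saddle point. The barrier goes from 9.9 kcal/mol in electronic energy to 12.0 kcal/mol with zero-point energy: by +2.1 kcal/mol. 223 reactions of the class are counted: their median correction is +1.8 kcal/mol, and four of five run from +1.5 kcal/mol to +2.1 kcal/mol. Among these reactions a correction of +1.8 kcal/mol brought the electronic barrier to the one with zero-point energy, within a margin of 0.3 kcal/mol, in at least four cases in five. Here: 9.9 kcal/mol plus 1.8 kcal/mol makes 11.7 kcal/mol, against 12.0 kcal/mol computed: 0.3 kcal/mol apart, inside the margin.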